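`[CuH:1]<-1(<-[C:2]2N(c3c(C)cc(cc3C)C)CCN2c2c(C)cc(cc2C)C)<-[CH2:4]=[CH:3]1Cn1c(n(c(=O)s1)Cc1ccccc1)=O`

Around Cu1 we find the carbene carbon C2, the hydrogen H1, and the alkene carbons C3 and C4, held side-on. We put the whole step on the board: `[CuH:1]<-1(<-[C:2]2N(c3c(C)cc(cc3C)C)CCN2c2c(C)cc(cc2C)C)<-[CH2:4]=[CH:3]1Cn1c(n(c(=O)s1)Cc1ccccc1)=O>>[Cu:1]([C@@H:3](Cn1sc(=O)n(c1=O)Cc1ccccc1)[CH3:4])<-[C:2]1N(CCN1c1c(C)cc(C)cc1C)c1c(C)cc(cc1C)C`. In the starting complex Cu1 carries a dimesityl imidazolidinylidene carbene. Now the alkene: C4 is its outer methylene carbon, and C3, the inner carbon, carries a side chain that ends in a ring of sulfur, nitrogen and carbonyl carbons with a benzyl group on it. Reading both drawings side by side, we find that ring and the carbene unchanged. As drawn, the step is an insertion of an alkene into a copper-hydrogen bond that leaves copper on the inner carbon. By the drawing, C4-H1 forms, and Cu1-H1 and Cu1-C4 break. At the end, Cu1 holds C2 and C3, C3 is a stereocentre, and C4 has become a methyl carbon with the former H1 on it.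

The board leaves us some questions. Which way round does the alkene add, and does anything else in the molecule compete? The drawing set the direction of addition, the calculation did not find it, and the direction that puts Cu1 on C4 is not covered here. No other reactive group of the molecule was tried. Which spin state do we assign? The complex was treated as a singlet at all three points. We note our working basis before we write any values on the board. OrbMol v2 (a neural network potential) gave both geometries and energies; OrbMol v2 approximates ωB97M-V/def2-TZVPD, and a small network taught at that level on like steps corrected geometries and energies alike.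

Our eye goes first to the moving atom. Does H1 leave copper before it reaches C4? Cu1-H1 is 1.56 Å at the start and 1.59 Å at the transition state. At the transition state C4-H1 comes to 1.62 Å. Does the metal let go of C4 by the saddle point? Cu1-C4 is 2.01 Å both at the start and at the transition state. What happens to the alkene carbons as the hydrogen travels? At the start C3-C4 is 1.39 Å, at the saddle point 1.45 Å. And the carbene carbon, does it stay on copper? Cu1-C2 is 1.90 Å at the saddle. Bond lengths at the end are not given, as too few were checked.

Last, we turn to the energy profile. What does the climb cost, and where does the step land? Counting starts at the starting form, with gas-phase electronic energy. We climb over an activation barrier of 11.6 kcal/mol. A single starting conformer stands behind the barrier. The end lies 21.1 kcal/mol below the start, which leaves a return barrier of 32.7 kcal/mol. One note stays on the board beside these values. Electronic energies hold no zero-point energy, and a hydrogen moves in this step.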